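In `CC[N:9]=[N+:6]=[N-:1].COC(=O)OC[C:3]#[CH:8]>>CC[n:9]1[n:6][n:1][cH:8][c:3]1COC(=O)OC`, two bonds have to be made, N9-C3 and N1-C8, and the drawing marks none as broken. Both new bonds join an end of the azide chain to an end of the carbon-carbon triple bond. N9, which carries the ethyl group, is joined to C3, which carries the methylene group of the methyl carbonate. N1, the terminal nitrogen, is joined to C8, the carbon with the hydrogen. N6 stays bonded to both N9 and N1, and C3 stays bonded to C8. The product as drawn holds a five-membered ring of three nitrogens and two carbons.

The step drawn here, read from left to right, is a 1,3-dipolar cycloaddition of an azide to an alkyne.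

The saddle point and the minima on both sides were optimised at B3LYP-D3(BJ)/def2-SVP. Every other level enters as a single point on those geometries. Three questions stand open. How high is the barrier at the geometry's own level? How far does that number differ at each other level? And what reaction energy does each level assign? Unless something else is named, an energy here is an electronic energy at B3LYP-D3(BJ)/def2-SVP in the gas phase, and a barrier is counted from the separated molecules.

The shifts from the geometry's own level come before the barriers themselves. The first single point keeps the functional and takes another basis set: in electronic energy in the gas phase, the change from B3LYP-D3(BJ)/def2-SVP to B3LYP-D3(BJ)/def2-TZVP//B3LYP-D3(BJ)/def2-SVP raises the barrier, counted from the separated molecules, by 4.7 kcal/mol. In the next, functional and basis set both differ from those of the geometry's own level: in electronic energy in the gas phase, the change from B3LYP-D3(BJ)/def2-SVP to M06-2X/6-31G(d)//B3LYP-D3(BJ)/def2-SVP raises the barrier, counted from the separated molecules, by 3.7 kcal/mol. Two further levels share one basis set and differ in functional. For the first of them, in electronic energy in the gas phase, the change from B3LYP-D3(BJ)/def2-SVP to ωB97M-V/def2-TZVP//B3LYP-D3(BJ)/def2-SVP raises the barrier, counted from the separated molecules, by 6.1 kcal/mol. For the second, in electronic energy in the gas phase, the change from B3LYP-D3(BJ)/def2-SVP to ωB97X-D/def2-TZVP//B3LYP-D3(BJ)/def2-SVP raises the barrier, counted from the separated molecules, by 8.4 kcal/mol.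

Now the barriers themselves, in the same order of levels. At the start stands a 10.8 kcal/mol barrier at B3LYP-D3(BJ)/def2-SVP in the gas phase, in electronic energy, above the separated molecules. With the basis set exchanged, the calculation gives a 15.5 kcal/mol barrier at B3LYP-D3(BJ)/def2-TZVP//B3LYP-D3(BJ)/def2-SVP in the gas phase, in electronic energy, above the separated molecules. The next single point yields a 14.5 kcal/mol barrier at M06-2X/6-31G(d)//B3LYP-D3(BJ)/def2-SVP in the gas phase, in electronic energy, above the separated molecules. The first of the pair with the shared basis set comes out with a 16.9 kcal/mol barrier at ωB97M-V/def2-TZVP//B3LYP-D3(BJ)/def2-SVP in the gas phase, in electronic energy, above the separated molecules. The second of the pair has a 19.2 kcal/mol barrier at ωB97X-D/def2-TZVP//B3LYP-D3(BJ)/def2-SVP in the gas phase, in electronic energy, above the separated molecules.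

Now the reaction energies, again in that order. The product holds N9-C3 and N1-C8 as new bonds. The geometry's own level assigns a -79.4 kcal/mol reaction energy at B3LYP-D3(BJ)/def2-SVP in the gas phase, in electronic energy, between the separate, relaxed molecules of the two sides. With the basis set exchanged, the computed value is a -70.2 kcal/mol reaction energy at B3LYP-D3(BJ)/def2-TZVP//B3LYP-D3(BJ)/def2-SVP in the gas phase, in electronic energy, between the separate, relaxed molecules of the two sides. The next single point yields a -83.9 kcal/mol reaction energy at M06-2X/6-31G(d)//B3LYP-D3(BJ)/def2-SVP in the gas phase, in electronic energy, between the separate, relaxed molecules of the two sides. The first of the pair comes out with a -78.2 kcal/mol reaction energy at ωB97M-V/def2-TZVP//B3LYP-D3(BJ)/def2-SVP in the gas phase, in electronic energy, between the separate, relaxed molecules of the two sides. The second of the pair has a -77.5 kcal/mol reaction energy at ωB97X-D/def2-TZVP//B3LYP-D3(BJ)/def2-SVP in the gas phase, in electronic energy, between the separate, relaxed molecules of the two sides.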